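Student: How high is the barrier for this step, and how far does the number differ from one level of theory to another?

Tutor: Let us begin with what the drawing itself tells us, and take it slowly: `C[C:3](C)=[S+:5][O-:6].CCOC(=O)[C:9]#[CH:1]>>CCOC(=O)[C:9]1=[CH:1][O:6][S:5][C:3]1(C)C`. On the left, C3 carries two methyl groups and is double-bonded to S5, and S5 in turn carries O6. S5 has the positive formal charge and O6 the negative one. In the alkyne, C1 bears a hydrogen and C9 bears the ester group. The step drawn here, read from left to right, is a 1,3-dipolar cycloaddition of a sulfine (a thiocarbonyl oxide) to an alkyne.

Now compare the two sides atom by atom. C3-C9 forms, and O6-C1 forms. C3-S5 drops to a single bond, and C9-C1 is drawn as a triple bond on the left and as a double bond on the right. The product holds a five-membered ring, running through C3, S5, O6, C1 and C9. At the transition state, the reacting atoms form a ring of five atoms.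

The saddle point and the minima on both sides were optimised at B3LYP-D3(BJ)/def2-SVP in gas phase, and each other level you will meet here is a single point on those geometries. That leaves three questions for us. How high is the barrier at the level of the optimisation? What does each single point give? And how far does each one stand from the first number?

Take the first question now. Energies are given in electronic energy at B3LYP-D3(BJ)/def2-SVP in the gas phase, unless something else is named, and a barrier is counted from the separated molecules. For this step, the calculation finds a 6.2 kcal/mol barrier in electronic energy above the separated molecules at B3LYP-D3(BJ)/def2-SVP in the gas phase.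

Next come the single points, one functional after another. The first of them, on the same basis set, yields a 5.5 kcal/mol barrier in electronic energy above the separated molecules at PBE0-D3(BJ)/def2-SVP//B3LYP-D3(BJ)/def2-SVP in the gas phase. The following two share one functional and differ in basis set. With the first basis set, the saddle point stands at a 9.0 kcal/mol barrier in electronic energy above the separated molecules at M06-2X/6-31G(d)//B3LYP-D3(BJ)/def2-SVP in the gas phase. With the second, the step has a 17.3 kcal/mol barrier in electronic energy above the separated molecules at M06-2X/def2-TZVP//B3LYP-D3(BJ)/def2-SVP in the gas phase. The remaining single point brings a 14.8 kcal/mol barrier in electronic energy above the separated molecules at ωB97X-D/6-311+G(d,p)//B3LYP-D3(BJ)/def2-SVP in the gas phase.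

Now the reaction energies, in the same order. Going from the two molecules to the ring, the optimisation level gives a reaction energy of -70.0 kcal/mol in electronic energy between the separate, relaxed molecules of the two sides at B3LYP-D3(BJ)/def2-SVP in the gas phase. The first single point gives a reaction energy of -77.0 kcal/mol in electronic energy between the separate, relaxed molecules of the two sides at PBE0-D3(BJ)/def2-SVP//B3LYP-D3(BJ)/def2-SVP in the gas phase. The pair sharing one functional comes to a reaction energy of -74.1 kcal/mol in electronic energy between the separate, relaxed molecules of the two sides at M06-2X/6-31G(d)//B3LYP-D3(BJ)/def2-SVP in the gas phase and a reaction energy of -56.9 kcal/mol in electronic energy between the separate, relaxed molecules of the two sides at M06-2X/def2-TZVP//B3LYP-D3(BJ)/def2-SVP in the gas phase. The remaining single point yields a reaction energy of -64.7 kcal/mol in electronic energy between the separate, relaxed molecules of the two sides at ωB97X-D/6-311+G(d,p)//B3LYP-D3(BJ)/def2-SVP in the gas phase.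

That brings us to your second question, level by level. Set against B3LYP-D3(BJ)/def2-SVP, PBE0-D3(BJ)/def2-SVP//B3LYP-D3(BJ)/def2-SVP moves the barrier, counted from the separated molecules, by 0.7 kcal/mol, which counts as about the same, both in electronic energy in the gas phase. Turning to the pair, set against B3LYP-D3(BJ)/def2-SVP, M06-2X/6-31G(d)//B3LYP-D3(BJ)/def2-SVP raises the barrier, counted from the separated molecules, by 2.7 kcal/mol, both in electronic energy in the gas phase. With the second basis set, set against B3LYP-D3(BJ)/def2-SVP, M06-2X/def2-TZVP//B3LYP-D3(BJ)/def2-SVP raises the barrier, counted from the separated molecules, by 11.1 kcal/mol, both in electronic energy in the gas phase. And for the remaining single point, set against B3LYP-D3(BJ)/def2-SVP, ωB97X-D/6-311+G(d,p)//B3LYP-D3(BJ)/def2-SVP raises the barrier, counted from the separated molecules, by 8.6 kcal/mol, both in electronic energy in the gas phase.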